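A: Start with the drawn reaction of the furyl member, `c1coc([SiH2:5][CH2:9][C:1]#[N:4])c1>>c1coc([SiH2:5][N:4]=[C:1]=[CH2:9])c1`. Si5 carries two hydrogens, the methylene carbon C9 and the 2-furyl group, which is bonded through the ring carbon next to the ring oxygen. C9 is bonded to C1 of the cyano group, and N4 ends that chain.

B: And the other member of the pair?

A: `COc1ccccc1[SiH2:5][CH2:9][C:1]#[N:4]` is the 2-methoxyphenyl member. The chain from Si5 through C9 and C1 to N4 is drawn alike. The group on Si5 is a benzene ring, with the methoxy group on the ring carbon next to the one bonded to silicon.

B: What happens to these atoms?

A: Si5-N4 forms and Si5-C9 breaks. C9-C1 rises to a double bond, and C1-N4 drops from a triple to a double bond. The product of the furyl member is `[CH2:9]=[C:1]=[N:4][SiH2:5]c1ccco1`. The varied group sits on Si5 itself, an atom that gains one bond and loses another.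

B: What would one expect from the structures alone?

A: The forecaster pictured Si5 bridging C9, C1 and N4 at the transition state. It reasoned that a silicon poorer in electrons should accept the nitrogen lone pair over a lower barrier. The forecaster expected the furyl ring carbon to withdraw electrons by induction. It expected the ortho methoxy group to make silicon a slightly poorer acceptor. The forecaster concluded that the 2-furyl member would have the lower barrier. It expected the gap to stay small because the group stood one bond removed from the migrating centre.

B: What do the barriers come to?

A: Read every energy as electronic energy at ωB97M-V/def2-TZVP on geometries from B3LYP-D3(BJ)/def2-SVP in the gas phase unless the sentence names something else, and every barrier as measured from the reactant at its lowest located minimum. For the two barriers, the blind forecast that the 2-furyl member would have the lower barrier holds: the barrier in electronic energy above the reactant at its lowest located minimum at ωB97M-V/def2-TZVP//B3LYP-D3(BJ)/def2-SVP in the gas phase for the 2-furyl member, 49.9 kcal/mol, is lower than that for the 2-methoxyphenyl member, 56.0 kcal/mol.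

B: And the gap between them?

A: In the calculation, the barrier in electronic energy above the reactant at its lowest located minimum at ωB97M-V/def2-TZVP//B3LYP-D3(BJ)/def2-SVP in the gas phase of the 2-furyl member lies 6.1 kcal/mol below that of the 2-methoxyphenyl member. The blind forecast of 1.5 kcal/mol for the gap by which the 2-furyl member would lie below the other, both barriers taken in electronic energy above the reactant at its lowest located minimum at ωB97M-V/def2-TZVP//B3LYP-D3(BJ)/def2-SVP in the gas phase, came out 4.6 kcal/mol too small.

B: Now the transition states. What do the two bonds at Si5 and the charges show across the pair?

A: By bond order is meant the Wiberg bond order in the IAO basis, by charge the IAO charge, at B3LYP-D3(BJ)/def2-SVP. The two members are about the same in the mean share of their change in bond order that the two forming and breaking bonds have made, the charge on Si5, the charge on C9 and the charge on N4, all at the transition state.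

B: Within each member, which of the two bonds at Si5 has come the greater distance?

A: At the transition state of the 2-furyl member, Si5-C9 is further along than Si5-N4, and Si5-C9 is further along than Si5-N4 at the transition state of the 2-methoxyphenyl member.

B: How evenly do the bonds change?

A: The synchronicity at the transition state of the 2-furyl member, 0.55, is larger than that at the transition state of the 2-methoxyphenyl member, 0.48.

B: Where on the path does the saddle point stand?

A: The transition state is central in both members.

B: And where does the step end?

A: As computed, the reaction energy in electronic energy between the reactant and the product, each at its lowest located minimum at ωB97M-V/def2-TZVP//B3LYP-D3(BJ)/def2-SVP in the gas phase for the 2-furyl member, 9.7 kcal/mol, is lower than that for the 2-methoxyphenyl member, 10.8 kcal/mol.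

B: What about the method used for the geometries?

A: The barrier in electronic energy above the reactant at its lowest located minimum at B3LYP-D3(BJ)/def2-SVP in the gas phase for the 2-methoxyphenyl member, 59.2 kcal/mol, is higher than that for the 2-furyl member, 52.9 kcal/mol.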